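`Cc1cc(C(F)F)c[n:5][c:6]1[N:3]=[N+:8]=[N-:4]`

A: The azide group sits on C6, and C6 is bonded to the ring nitrogen N5. A methyl group stands on the other ring neighbour of C6, and a difluoromethyl group stands para to C6. Drawn in full, the step is `Cc1cc(C(F)F)c[n:5][c:6]1[N:3]=[N+:8]=[N-:4]>>Cc1cc(C(F)F)c[n:5]2[c:6]1[n:3][n:8][n:4]2`.

B: Which bond is new?

A: N5-N4 forms, joining the ring nitrogen to the terminal azide nitrogen. The product has a five-membered ring fused to the six-membered ring. As drawn, from left to right, this step is an azide-tetrazole ring closure.

B: What would one expect before any number?

A: The forecaster reasoned that bending the azide would be the main source of the barrier. It reasoned that the difluoromethyl group would draw density from N5 and slow the closure. It thought the methyl group would oppose this only weakly. The forecaster expected a barrier somewhat above that of the unsubstituted parent. It also expected the closed ring to lie below the open azide, and it reasoned that the withdrawing group would erode that gain.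

B: How high is the barrier, then?

A: Unless something else is named, an energy here is an electronic energy at ωB97M-V/def2-TZVP on geometries from B3LYP-D3(BJ)/def2-SVP in the gas phase and a barrier is counted from the reactant at its lowest located minimum. The calculation gives a 19.1 kcal/mol barrier at ωB97M-V/def2-TZVP//B3LYP-D3(BJ)/def2-SVP in the gas phase, in electronic energy, above the reactant at its lowest located minimum. The blind forecast of 22.0 kcal/mol for the barrier in electronic energy above the reactant at its lowest located minimum at ωB97M-V/def2-TZVP//B3LYP-D3(BJ)/def2-SVP in the gas phase lies 2.9 kcal/mol over the calculated value.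

B: And once nuclear motion enters?

A: The saddle point then has an 18.5 kcal/mol barrier at ωB97M-V/def2-TZVP//B3LYP-D3(BJ)/def2-SVP in the gas phase, in electronic energy with zero-point energy, above the reactant at its lowest located minimum. Next comes an 18.0 kcal/mol barrier at ωB97M-V/def2-TZVP//B3LYP-D3(BJ)/def2-SVP in the gas phase, in enthalpy, above the reactant at its lowest located minimum.

B: What is the free energy of activation?

A: It is the gap between the reactant and the saddle point that enters a rate expression. The harmonic treatment yields a 19.2 kcal/mol barrier at ωB97M-V/def2-TZVP//B3LYP-D3(BJ)/def2-SVP in the gas phase, in free energy (harmonic, 1 atm), above the reactant at its lowest located minimum. Treating the low modes after Grimme yields a 19.1 kcal/mol barrier at ωB97M-V/def2-TZVP//B3LYP-D3(BJ)/def2-SVP in the gas phase, in free energy (low modes after Grimme, 1 atm), above the reactant at its lowest located minimum.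

B: And the other standard state?

A: There the two treatments stand at a 19.2 kcal/mol barrier at ωB97M-V/def2-TZVP//B3LYP-D3(BJ)/def2-SVP in the gas phase, in free energy (harmonic, 1 M), above the reactant at its lowest located minimum and a 19.1 kcal/mol barrier at ωB97M-V/def2-TZVP//B3LYP-D3(BJ)/def2-SVP in the gas phase, in free energy (low modes after Grimme, 1 M), above the reactant at its lowest located minimum.

B: What happens on the same geometries at other levels?

A: With the saddle point and the minima on both sides kept as optimised at B3LYP-D3(BJ)/def2-SVP, the barrier in electronic energy above the reactant at its lowest located minimum in the gas phase comes to 20.2 kcal/mol at B3LYP-D3(BJ)/def2-SVP, 18.4 kcal/mol at B3LYP/6-31G(d), 19.3 kcal/mol at B3LYP-D3(BJ)/def2-TZVP, 20.5 kcal/mol at PBE0-D3(BJ)/def2-SVP and 19.1 kcal/mol at ωB97M-V/def2-TZVP. Set against the geometries' own level, going from B3LYP-D3(BJ)/def2-SVP to B3LYP/6-31G(d)//B3LYP-D3(BJ)/def2-SVP, in electronic energy in the gas phase, lowers the barrier, counted from the reactant at its lowest located minimum, by 1.8 kcal/mol.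

B: And the remaining two?

A: Going from B3LYP-D3(BJ)/def2-SVP to B3LYP-D3(BJ)/def2-TZVP//B3LYP-D3(BJ)/def2-SVP, in electronic energy in the gas phase, moves the barrier, counted from the reactant at its lowest located minimum, by 0.9 kcal/mol: the two values count as about the same. Likewise, going from B3LYP-D3(BJ)/def2-SVP to PBE0-D3(BJ)/def2-SVP//B3LYP-D3(BJ)/def2-SVP, in electronic energy in the gas phase, moves the barrier, counted from the reactant at its lowest located minimum, by 0.3 kcal/mol: the two values count as about the same.

B: Where does the step lead?

A: The path shows a reaction energy of 1.2 kcal/mol at B3LYP-D3(BJ)/def2-SVP in the gas phase, in electronic energy, between the minima at the two ends of the path. It also shows a reaction energy of -4.8 kcal/mol at ωB97M-V/def2-TZVP//B3LYP-D3(BJ)/def2-SVP in the gas phase, in electronic energy, between the minima at the two ends of the path. The step has a reaction energy of -5.1 kcal/mol at ωB97M-V/def2-TZVP//B3LYP-D3(BJ)/def2-SVP in the gas phase, in electronic energy, between the reactant and the product, each at its lowest located minimum. The blind forecast of -4.0 kcal/mol for the reaction energy in electronic energy between the reactant and the product, each at its lowest located minimum at ωB97M-V/def2-TZVP//B3LYP-D3(BJ)/def2-SVP in the gas phase lies 1.1 kcal/mol over the calculated value and counts as a hit.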